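`Br[C:6]#[N+:2][O-:5].CS(=O)(=O)[C:9](C)=[CH2:1]`

The one position that varies in this series is the group on C9 of the alkene partner: methylsulfonyl, 4-(trifluoromethyl)phenyl, acetyl(methyl)amino, trimethylsilyl, 4-fluorophenyl, acetyl, dimethylcarbamoyl and ethoxy are tried there, and a methyl group stands beside each of them on the same carbon. The other partner is the same throughout: `[O-:5][N+:2]#[C:6]Br`, in which O5 is bonded to N2, N2 to C6, and C6 carries the bromine, with a formal negative charge on O5 and a formal positive charge on N2. With the methylsulfonyl member as the example, the reaction as drawn is `Br[C:6]#[N+:2][O-:5].CS(=O)(=O)[C:9](C)=[CH2:1]>>CS(=O)(=O)[C@@:9]1(C)[O:5][N:2]=[C:6](Br)[CH2:1]1`.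

Two bonds form, C6-C1 and O5-C9. C1, the methylene end of the alkene, joins C6, and C9 joins O5. The C1-C9 double bond drops to a single bond, and the triple bond between C6 and N2 is drawn as a double bond in the product. The reacting atoms form a ring of five atoms at the transition state in all eight members. The drawn product `C[C@@:9]1(S(C)(=O)=O)[CH2:1][C:6](Br)=[N:2][O:5]1` carries bromine on C6 and, on C9, the methyl group and the varied group. The varied group is bonded directly to a reacting atom, C9, while C1 carries only hydrogens.

The drawn structures sort the eight by the atom that joins the group to C9. Sulfur does so in `[CH2:1]=[C:9](C)S(C)(=O)=O` and silicon in `[CH2:1]=[C:9](C)[Si](C)(C)C`. Nitrogen does so in `[CH2:1]=[C:9](C)N(C)C(C)=O`, where that nitrogen also bears a methyl group and an acetyl group, and oxygen in `[CH2:1]=[C:9](C)OCC`. A carbonyl carbon stands on C9 in `[CH2:1]=[C:9](C)C(C)=O` and `[CH2:1]=[C:9](C)C(=O)N(C)C`; the carbonyl carries a methyl group in the acetyl member and a dimethylamino group in the dimethylcarbamoyl member. A ring carbon stands on C9 in `C=C(C)c1ccc(C(F)(F)F)cc1` and `C=C(C)c1ccc(F)cc1`, with the trifluoromethyl group or the fluorine para to that attachment.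

Three questions are open. How high is the barrier for each member? How far have the new bonds come at the transition state? Does a distance there change from member to member along with the barrier?

One convention applies to the energies from here on: unless the sentence names something else, read every energy as electronic energy at ωB97M-V/def2-TZVP on geometries from B3LYP-D3(BJ)/def2-SVP in the gas phase and every barrier as measured from the separated molecules. The opening comparison sets the sulfur group beside a phenyl group: the barrier in electronic energy above the separated molecules at ωB97M-V/def2-TZVP//B3LYP-D3(BJ)/def2-SVP in the gas phase for the methylsulfonyl member, 8.3 kcal/mol, and that for the 4-(trifluoromethyl)phenyl member, 8.8 kcal/mol, are about the same. The silicon group meets the other phenyl group: the barrier in electronic energy above the separated molecules at ωB97M-V/def2-TZVP//B3LYP-D3(BJ)/def2-SVP in the gas phase for the trimethylsilyl member, 7.0 kcal/mol, is lower than that for the 4-fluorophenyl member, 9.0 kcal/mol. Within the pair bound through a carbonyl carbon, the barrier in electronic energy above the separated molecules at ωB97M-V/def2-TZVP//B3LYP-D3(BJ)/def2-SVP in the gas phase for the dimethylcarbamoyl member, 10.4 kcal/mol, is higher than that for the acetyl member, 8.0 kcal/mol. For the group bound through nitrogen, the calculation gives a 10.5 kcal/mol barrier in electronic energy above the separated molecules at ωB97M-V/def2-TZVP//B3LYP-D3(BJ)/def2-SVP in the gas phase for the acetyl(methyl)amino member. The group bound through oxygen remains, and the highest barrier in electronic energy above the separated molecules at ωB97M-V/def2-TZVP//B3LYP-D3(BJ)/def2-SVP in the gas phase in the series is 11.6 kcal/mol, for the ethoxy member. Over all eight members the barriers cover a range of 4.6 kcal/mol between the lowest and the highest value of the barrier in electronic energy above the separated molecules at ωB97M-V/def2-TZVP//B3LYP-D3(BJ)/def2-SVP in the gas phase in the series.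

What has happened to the reacting bonds at these saddle points? Here the bond orders are of Wiberg's kind, in the IAO basis, at B3LYP-D3(BJ)/def2-SVP. The transition state is early in all eight members. The methylsulfonyl member serves as one case: C6-C1 stands at 26% of its change in bond order at the transition state of the methylsulfonyl member, and O5-C9 stands at 17% of its change in bond order. The trimethylsilyl member is a second case: C6-C1 stands at 24% of its change in bond order at the transition state of the trimethylsilyl member, and O5-C9 stands at 16% of its change in bond order. The ethoxy member is a third: C6-C1 stands at 25% of its change in bond order at the transition state of the ethoxy member, and O5-C9 stands at 11% of its change in bond order.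

The distances come next. For the new bond at C1, the optimised structures have C6-C1 measuring 2.23 Å at the transition state of the acetyl(methyl)amino member, and C6-C1 measuring 2.27 Å at the transition state of the trimethylsilyl member. The other new bond closes on C9, the carbon that carries the varied group. How long is that contact in each member? In rising order of the length of O5-C9 at the transition state: the methylsulfonyl member, 2.47 Å; the acetyl member, 2.53 Å; the 4-(trifluoromethyl)phenyl member, 2.57 Å, and the trimethylsilyl member, 2.57 Å, and the 4-fluorophenyl member, 2.60 Å, and the dimethylcarbamoyl member, 2.60 Å, about the same; the acetyl(methyl)amino member, 2.75 Å; the ethoxy member, 2.79 Å. Does the O5-C9 distance at the transition state go along with the barrier here?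

Among the eight members, in fourteen of the fifteen pairs that differ in both, the lower barrier in electronic energy above the separated molecules at ωB97M-V/def2-TZVP//B3LYP-D3(BJ)/def2-SVP in the gas phase goes with the shorter O5-C9 distance at the transition state, in the other one with the longer; in five further pairs the barrier differs though that distance does not.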